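`C[C@@H:8]1[CH:5]=[C:2](C(F)(F)F)[CH2:1][C:7](=O)[O:9]1`

The methyl group sits on C8, the ring carbon bonded to the ring oxygen O9, and C8 also carries one hydrogen, which makes it the one stereocentre of the molecule. The trifluoromethyl group sits on C2, which is doubly bonded to C5. C5 carries one hydrogen and joins that double bond to C8. On the other side of C2 stands C1, a methylene carbon, and C1 is joined to the carbonyl carbon C7. C7 holds the carbonyl oxygen and the ring oxygen O9. Drawn in full, the starting material is `C[C@@H:8]1[CH:5]=[C:2](C(F)(F)F)[CH2:1][C:7](=O)[O:9]1`. The ring has six members, five carbons and one oxygen, and it holds an ester group and one carbon-carbon double bond.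

The ring comes apart at two places: C1-C7 breaks and C8-O9 breaks. C7 leaves with both of its oxygens as carbon dioxide, and O9-C7 rises to a double bond. The small molecule is `O=C=O`. The four ring carbons C1, C2, C5 and C8 stay joined as an open chain. In that chain C1-C2 rises to a double bond, C5-C8 rises to a double bond, and C2-C5 drops to a single bond. The chain is the diene `C/[CH:8]=[CH:5]/[C:2](C(F)(F)F)=[CH2:1]`.

The trifluoromethyl group stays on C2, now an inner carbon of the chain, and C1 becomes the methylene end with its two hydrogens. The methyl group stays on C8, at the other end of the chain. C8 now has a double bond to C5 and one hydrogen, so it is no longer a stereocentre. The bond from C2 to the trifluoromethyl carbon and the bond from C8 to the methyl carbon are untouched in the drawn change.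

As drawn, this reaction is a retro-hetero-Diels-Alder loss of carbon dioxide from a 3,6-dihydro-2-pyranone to a diene; a card of that class is counted over 53 such reactions that we have computed ourselves, each with a path that joins its two ends; all of them are computed here along the path that forms the new stereogenic double bond in the (E) form, and start from a 3,6-dihydro-2-pyranone with groups at position 6 and on the double bond. A barrier counts from the minimum at the reactant end of the path; all energies are electronic, at ωB97M-V/def2-TZVP//B3LYP-D3(BJ)/def2-SVP in the gas phase. The card's median barrier is 40.6 kcal/mol, and eight of ten of its barriers lie between 36.3 kcal/mol and 50.2 kcal/mol. With each member left out in turn, the median of the others misses its barrier by 4.9 kcal/mol on the mean and comes within two kcal/mol for 21% of them. This reaction's own estimate, made without it, is 40.5 kcal/mol. Its calculated barrier is 45.0 kcal/mol. This barrier lies inside the span in which eight of ten of the card's barriers lie. The estimate is 4.5 kcal/mol too low; this miss is about as large as the card's mean error, 4.9 kcal/mol. At the saddle point, for C1-C7 the card's middle eight tenths run from 1.69 Å to 1.81 Å, the card's estimate is 1.74 Å, the calculated length 1.77 Å; for C8-O9 the card's middle eight tenths run from 2.20 Å to 2.26 Å, the card's estimate is 2.24 Å, the calculated length 2.21 Å. As judged by how far its bonds have changed, the saddle point is central.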